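What happens to the atoms in `O=[CH:5][NH:1][CH3:7]>>[NH:1]=[CH2:7].O=[CH2:5]`, and what barrier does this step carry?

The bond to make is C5-H7; the bonds to break are C7-H7 and N1-C5, and C7-N1 rises to a double bond. What changes in this step is this: a carbon-hydrogen bond forms, a carbon-hydrogen bond breaks, a carbon-nitrogen bond breaks and a carbon-nitrogen single bond becomes a double bond; the class of this step holds steps that start from one molecule, taken from two public data sets and computed anew, that share one pattern of such changes with it. For the class it counts which bonds change and which of them share an atom, nothing else in the molecule; no member has more than 10 non-hydrogen atoms.

The reactant `O=[CH:5][NH:1][CH3:7]` is one molecule, a formamide with a methyl group on its nitrogen. It holds four non-hydrogen atoms: C5, N1, C7 and the oxygen on C5. N1 stands between two carbons, the formyl carbon C5 and the methyl carbon C7, with a single bond drawn to each, and it bears one hydrogen of its own. C5 bears that doubly bonded oxygen and one hydrogen. C7 bears three hydrogens, and H7 is one of them. At the saddle point, C5, N1, C7 and H7 form a ring of four atoms. Two molecules come out of the step. One is methanimine, `[NH:1]=[CH2:7]`, whose new feature is the double bond between N1 and C7; N1 bears one hydrogen and C7 two. The other is formaldehyde, `O=[CH2:5]`, in which C5 now bears two hydrogens, the former H7 among them, beside its oxygen.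

The two barriers told here count from the minimum at the reactant end of the path; in this class one molecule passes through the saddle point; all at B3LYP-D3(BJ)/def2-SVP in the gas phase, the geometries and harmonic frequencies too. Vibrations keep half a quantum each even at absolute zero: the zero-point energy; its change on the way to the saddle point goes into the barrier. In electronic energy the barrier is 92.4 kcal/mol, with zero-point energy 88.3 kcal/mol: this step's correction comes to -4.1 kcal/mol. In the 83 steps counted for this class the median correction is -4.1 kcal/mol, four in five from -5.1 kcal/mol to -3.6 kcal/mol; this step's correction lies inside that range. Taking 4.1 kcal/mol off the electronic barrier of each of these steps gave the one with zero-point energy to within 1.0 kcal/mol in at least four cases in five: the margin to keep. Here: 88.3 kcal/mol with the median correction, 88.3 kcal/mol by the calculation: 0.0 kcal/mol apart, inside the margin.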